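`C[C:6]1=[CH:4][C@@H:11]2[C:5](=O)[O:10][C@H:1]1[CH:7]=[C:8]2c1cccs1>>C[c:6]1[cH:4][cH:11][c:8](-c2cccs2)[cH:7][cH:1]1.O=[C:5]=[O:10]`

`C[C:6]1=[CH:4][C@H:11]2[C:5](=O)[O:10][C@@H:1]1[CH:7]=[C:8]2C(F)(F)F>>C[c:6]1[cH:4][cH:11][c:8](C(F)(F)F)[cH:7][cH:1]1.O=[C:5]=[O:10]`

Read from left to right, both reactions drawn here are of one class: each is a retro-Diels-Alder loss of carbon dioxide from the bicyclic adduct of a 2-pyrone and an alkyne.

One thing separates the two starting materials: the group on C8. The 2-thienyl member carries a thiophene ring there, joined through the ring carbon next to sulfur, and the trifluoromethyl member carries a carbon with three fluorines. Each molecule is a bridged lactone with two bridgehead carbons, C1 and C11, each bearing one hydrogen. Three bridges link these bridgeheads. C5 and O10 make up the ester bridge, with the carbonyl carbon C5 on C11 and the ring oxygen O10 on C1. C4 and C6 make up a double-bond bridge, with C4 on C11 and C6 on C1, and C6 also bears a methyl group. C7 and C8 make up the other double-bond bridge, with C7 on C1 and C8 on C11.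

Two bonds break, C11-C5 and C1-O10, and no bond forms between atoms that were apart. C8 keeps all its neighbours, and the changed group sits on it, next to C11, a reacting atom that loses a bond. C7 stands between C8 and C1. The O10-C5 bond rises to a double bond, and C5 and O10 come away as carbon dioxide. The bonds C11-C4, C11-C8, C6-C1 and C1-C7 gain double-bond character. The carbons C1, C7, C8, C11, C4 and C6 remain as a benzene ring, with the methyl group and the changed group at opposite corners.

The two barriers have the same kind of zero: the reactant at its lowest located minimum; every barrier below is an electronic energy at B3LYP-D3(BJ)/def2-SVP; the geometries come from the gas phase for both media; which barrier is the lower is said only for gaps over 1.0 kcal/mol. In the gas phase, the 2-thienyl member has a barrier of 14.4 kcal/mol and the trifluoromethyl member one of 16.1 kcal/mol: the 2-thienyl member has the lower barrier, by 1.7 kcal/mol. In a conductor-like polarizable continuum model of acetonitrile the calculation gives 12.7 kcal/mol for the 2-thienyl member and 15.2 kcal/mol for the trifluoromethyl member, a gap of 2.5 kcal/mol with the 2-thienyl member as the lower. The 2-thienyl member's barrier moves by -1.7 kcal/mol from the gas phase to the conductor-like model of acetonitrile, the trifluoromethyl member's by -0.9 kcal/mol; with its sign, as the trifluoromethyl member's barrier less the 2-thienyl member's, the gap reads +1.7 kcal/mol and then +2.5 kcal/mol: a move of 0.8 kcal/mol. Over 329 counted pairs, made of 247 reactions of this class, a gap moves by 0.4 kcal/mol in the median where a barrier moves by 1.0 kcal/mol (sizes alone), and by 0.7 kcal/mol or less in eight pairs of ten; taken over the 129 pairs whose gap is called in the gas phase: the same order in the conductor-like model of acetonitrile in 109, the other order in none, too close to call in 20; this pair is among those counted. When a further pair of the class is taken up, the gap in the conductor-like model of acetonitrile is usually found within 0.7 kcal/mol of the gap in the gas phase; against a gap's 0.4 kcal/mol, a barrier's own median move is 1.0 kcal/mol: twice as much or more; these numbers leave aside how near the continuum model comes to the truth. For this pair the gap's move is 0.8 kcal/mol: beyond the 0.7 kcal/mol that covers eight cases of ten; the order of the two holds, with the 2-thienyl member the lower in the gas phase as in the conductor-like model of acetonitrile.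

How often such an estimate holds was counted on some computed cases of the class; for further cases it may hold less often.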